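`C/[CH:3]=[S+:8]/[O-:9].COC(=O)C[C:4]#[CH:6]`

We start with the one position that varies: the group on C3. Four groups go there on the board, methyl, cyanomethyl, methoxymethyl and cyclopropyl, and the rest of the drawing stays as it is. Let us write the methyl member out in full: `C/[CH:3]=[S+:8]/[O-:9].COC(=O)C[C:4]#[CH:6]>>COC(=O)C[C:4]1=[CH:6][C@@H:3](C)[S:8][O:9]1`.

Two bonds form in every member, C3-C6 and O9-C4. At the transition state the reacting atoms form a ring of five atoms. Walking round the drawn product, we pass C3, C6, C4, O9 and S8. C3-S8 drops to a single bond. C4-C6 is triple in the alkyne partner and double in the ring as drawn. The formal plus on S8 and the formal minus on O9 are gone from the drawn product.

Now the other three sulfur partners go up beside the methyl one: `N#CC/[CH:3]=[S+:8]/[O-:9]`, `COC/[CH:3]=[S+:8]/[O-:9]` and `[O-:9]/[S+:8]=[CH:3]/C1CC1`. The alkyne `[CH:6]#[C:4]CC(=O)OC` is common to all four. The ester chain on C4 and the hydrogen on C6 stay untouched from member to member. The variation sits directly on C3, one of the three carbons that takes a new bond.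

We can group what we see. In the cyanomethyl and methoxymethyl members, a methylene links C3 to the cyano group or to the methoxy oxygen. In the methyl and cyclopropyl members, the group holds carbon and hydrogen alone, and the cyclopropyl member puts a ring carbon on C3.

That leaves us with open questions. How high is the climb in each member? Which other quantity changes along with it? One convention goes on the board before any energy does. Unless something else is named, an energy here is an electronic energy at ωB97M-V/def2-TZVP on geometries from B3LYP-D3(BJ)/def2-SVP in the gas phase and a barrier is counted from the separated molecules.

So, how high is each climb? In rising order of the barrier in electronic energy above the separated molecules at ωB97M-V/def2-TZVP//B3LYP-D3(BJ)/def2-SVP in the gas phase: the cyanomethyl member, 17.3 kcal/mol; the methoxymethyl member, 18.7 kcal/mol, and the cyclopropyl member, 18.9 kcal/mol, and the methyl member, 19.0 kcal/mol, about the same. Across the four members we have a range of 1.7 kcal/mol between the lowest and the highest value of the barrier in electronic energy above the separated molecules at ωB97M-V/def2-TZVP//B3LYP-D3(BJ)/def2-SVP in the gas phase in the series.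

Let us take the other quantities one at a time, beginning with the energy of the whole step. In rising order of the reaction energy in electronic energy between the separate, relaxed molecules of the two sides at ωB97M-V/def2-TZVP//B3LYP-D3(BJ)/def2-SVP in the gas phase: the cyanomethyl member, -58.9 kcal/mol; the methoxymethyl member, -55.3 kcal/mol, and the cyclopropyl member, -54.8 kcal/mol, and the methyl member, -54.6 kcal/mol, about the same.

Next we turn to the transition state itself, and we need one more convention. The bond orders are of Wiberg's kind, in the IAO basis, at B3LYP-D3(BJ)/def2-SVP. How far along the path do these saddle points lie? The transition state is early in all four members. How far have the new bonds come in each member? On average the two forming bonds stand at 31% of their change in bond order at the transition state of the methyl member, and on average the two forming bonds stand at 30% of their change in bond order at the transition state of the cyanomethyl member. For the remaining pair, on average the two forming bonds stand at 30% of their change in bond order at the transition state of the methoxymethyl member, and on average the two forming bonds stand at 31% of their change in bond order at the transition state of the cyclopropyl member.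

What about the distances themselves? O9-C4 is the new bond at the oxygen end of the ring. In rising order of the length of O9-C4 at the transition state: the cyclopropyl member, 2.21 Å; the cyanomethyl member, 2.28 Å, and the methoxymethyl member, 2.29 Å, and the methyl member, 2.29 Å, about the same. For the new carbon-carbon bond, the optimised structures have C3-C6 at 2.12 Å at the transition state of the methyl member and C3-C6 at 2.15 Å at the transition state of the cyanomethyl member. Beside these we write C3-C6 at 2.12 Å at the transition state of the methoxymethyl member and C3-C6 at 2.15 Å at the transition state of the cyclopropyl member.

How evenly do the two new bonds change? The calculation finds a synchronicity of 0.74 at the transition state of the methyl member and a synchronicity of 0.76 at the transition state of the cyanomethyl member. Alongside them stand a synchronicity of 0.74 at the transition state of the methoxymethyl member and a synchronicity of 0.79 at the transition state of the cyclopropyl member.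

One last question belongs to a single member: which of the two new bonds has come further in the methoxymethyl case? At the transition state of the methoxymethyl member, O9-C4 is less advanced than C3-C6.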